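How high is the barrier to turning this amide about its carbon-nitrogen bond? We turn to the drawing: `Cc1[nH]n[c:7](C(N)=O)[c:4]1[NH:6][C:1](=[O:3])[c:8]1ccc(Br)c[c:2]1C`

The carbonyl carbon C1 carries O3 and, through C8, a benzene ring with a methyl on C2 and a bromine further round. N6 carries H6 and C4 of a pyrazole that also bears a methyl and a carboxamide. The moving part is C1-N6. No bond forms or breaks: this is a turn about the bond from carbon to nitrogen of an N-aryl amide. We state our source at the outset. Both energies and geometries were produced by a neural network potential named OrbMol v2.

The forecaster began from the sides of the amide: with H6 beside O3, the ring carbon C4 sat opposite the carbonyl oxygen and faced the acyl aryl group, which made the start a crowded cis-type amide with its rings side by side, and the trans-type end form looked downhill. That end form relieved the ring-against-ring crowding and restored the favourable alignment of the amide dipole, though some stacking attraction in the start form offset part of the strain. The contact from H6 to the neighbouring carboxamide oxygen was available in either form, so the forecaster gave it little weight, and the methyl on C2 turned the aryl ring out of the carbonyl plane and thinned the stacking a little. For the barrier, the forecaster reasoned that the overlap between the nitrogen lone pair and the carbonyl had to break, that donation from nitrogen into the electron-rich pyrazole had already weakened it, and that the gas phase gave the polar amide no help. The climb from the higher start was then taken as the full barrier from the stable form less the gap between the forms. At the saddle point C1-N6 was expected to lose its partial double-bond character as nitrogen pyramidalised, stretching the axis.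

We begin the calculation with the ends of the motion. H6 and C4 trade places: H6 is on the side of O3 in the first minimum, C4 in the second minimum. Barriers count from the starting minimum, as gas-phase electronic energy, if nothing else is said. We find a climb of 14.4 kcal/mol in electronic energy to the saddle point and a barrier of 14.3 kcal/mol in free energy at 298 K, Grimme's treatment of low modes. The path started from one initial conformer. We hold the forecast against this: the guess for the barrier in electronic energy, 13.5 kcal/mol, lay 0.9 kcal/mol too low. The end lies 3.1 kcal/mol below the start in electronic energy, and we count 17.5 kcal/mol in electronic energy for the reverse step. The free energy of the step at 298 K comes to -2.7 kcal/mol. On the end minus the start in electronic energy the forecaster gave -4.0 kcal/mol, which is 0.9 kcal/mol too low.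

Now we follow the atoms. C1-N6 moves from 1.37 Å in the first minimum to 1.44 Å in the transition structure and to 1.36 Å in the second minimum. On the axis at the saddle point the forecaster gave 1.43 Å, which is 0.01 Å too short. At the transition state H6 and C4 straddle the carbonyl plane and lean toward O3. At the transition state the torsion O3-C1-N6-H6 comes to 61°; it is about 20° in the first minimum and about 165° in the second minimum. The torsion angle O3-C1-N6-C4 goes from about 175° in the first minimum to -66° at the saddle point and to about 5° in the second minimum. The angle sum at N6 is 357° in the first minimum, about 340° at the saddle point and 356° in the second minimum.

We move out along the drawing. The group joined through C8-C1 turns as well. In the first minimum the departure from flat about C8-C1 is about 60°, at the transition state about 10°, in the second minimum about 30°. A turn about N6-C4 comes with the motion. The twist about N6-C4 (zero when flat) reads about 35° at the saddle point, against about 50° in the first minimum and about 30° in the second minimum.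

We mark the limits of this account. Just one of the two paths over the top was followed. We add the pedigree of our numbers. The potential aims to copy ωB97M-V with def2-TZVPD.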